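What sits on or beside the reacting atoms in `c1cc(C2OCCO2)[c:5]([N:1]=[N+:8]=[N-:3])[n:7]c1>>c1cc(C2OCCO2)[c:5]2[n:1][n:8][n:3][n:7]2c1`? C5 carries the azide group through N1, with N8 in the middle of the chain and N3 at its free end. N7, the ring nitrogen, is bonded to C5, and the ring carbon on the other side of C5 bears a cyclic acetal. The N7-N3 bond forms, a new ring closes through C5, N1, N8, N3 and N7, and no bond breaks.

As drawn, from left to right, this step is an azide-tetrazole ring closure.

What should such a closure cost? The forecaster reasoned that the lone pair on N7 would attack N3 while the azide bent toward it. It expected the barrier to come from that bending and from twisting the azide out of conjugation. It judged that the acetal would neither help nor hinder the closure much. Where should the step end? The forecaster thought the new nitrogen-nitrogen bond and the tetrazole ring should outweigh what the open azide gave up. It expected the fused product to lie below the azide.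

A number needs a convention first: energies are given in electronic energy at ωB97M-V/def2-TZVP//B3LYP-D3(BJ)/def2-SVP in the gas phase, unless something else is named, and a barrier is counted from the reactant at its lowest located minimum. How high, then, is the climb to the saddle point? The calculation finds a barrier in electronic energy above the reactant at its lowest located minimum at ωB97M-V/def2-TZVP//B3LYP-D3(BJ)/def2-SVP in the gas phase that comes to 19.4 kcal/mol. The blind forecast of 24.0 kcal/mol for the barrier in electronic energy above the reactant at its lowest located minimum at ωB97M-V/def2-TZVP//B3LYP-D3(BJ)/def2-SVP in the gas phase came out 4.6 kcal/mol too high.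

Does that figure depend on the kind of energy quoted? Vibrations are the first thing to ask about, and they bring a barrier in electronic energy with zero-point energy above the reactant at its lowest located minimum at ωB97M-V/def2-TZVP//B3LYP-D3(BJ)/def2-SVP in the gas phase that comes to 18.9 kcal/mol. Thermal terms then lead to a barrier in enthalpy above the reactant at its lowest located minimum at ωB97M-V/def2-TZVP//B3LYP-D3(BJ)/def2-SVP in the gas phase that comes to 18.4 kcal/mol. The next stop on this road is a barrier in free energy (harmonic, 1 atm) above the reactant at its lowest located minimum at ωB97M-V/def2-TZVP//B3LYP-D3(BJ)/def2-SVP in the gas phase that comes to 19.5 kcal/mol. The low modes deserve their own check, which brings a barrier in free energy (low modes after Grimme, 1 atm) above the reactant at its lowest located minimum at ωB97M-V/def2-TZVP//B3LYP-D3(BJ)/def2-SVP in the gas phase that comes to 19.4 kcal/mol.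

A standard state says at which concentration or pressure a species' free energy is quoted, and for a dissolved species that reference is a fixed molar concentration. Changing the reference brings a barrier in free energy (harmonic, 1 M) above the reactant at its lowest located minimum at ωB97M-V/def2-TZVP//B3LYP-D3(BJ)/def2-SVP in the gas phase that comes to 19.5 kcal/mol. With both changes in place the calculation reaches a barrier in free energy (low modes after Grimme, 1 M) above the reactant at its lowest located minimum at ωB97M-V/def2-TZVP//B3LYP-D3(BJ)/def2-SVP in the gas phase that comes to 19.4 kcal/mol.

How much hangs on the functional and basis set? With the saddle point and the minima on both sides kept as optimised at B3LYP-D3(BJ)/def2-SVP, the barrier in electronic energy above the reactant at its lowest located minimum in the gas phase comes to 20.2 kcal/mol at B3LYP-D3(BJ)/def2-SVP, 17.8 kcal/mol at B3LYP/6-31G(d), 22.2 kcal/mol at M06-2X/6-311+G(d,p), 21.2 kcal/mol at ωB97X-D/def2-TZVP and 19.4 kcal/mol at ωB97M-V/def2-TZVP. Now two of them against the level of the geometries: in electronic energy in the gas phase, the change from B3LYP-D3(BJ)/def2-SVP to B3LYP/6-31G(d)//B3LYP-D3(BJ)/def2-SVP lowers the barrier, counted from the reactant at its lowest located minimum, by 2.4 kcal/mol. Likewise, in electronic energy in the gas phase, the change from B3LYP-D3(BJ)/def2-SVP to M06-2X/6-311+G(d,p)//B3LYP-D3(BJ)/def2-SVP raises the barrier, counted from the reactant at its lowest located minimum, by 2.0 kcal/mol.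

Does a surrounding continuum shift the count? In one case, going from the gas phase to a conductor-like polarizable continuum model of toluene at B3LYP-D3(BJ)/def2-SVP, in electronic energy, moves the barrier, counted from the reactant at its lowest located minimum, by 0.5 kcal/mol, which counts as about the same. With the other model of that solvent, going from the gas phase to the SMD (solvation model based on density) continuum model of toluene at B3LYP-D3(BJ)/def2-SVP, in electronic energy, lowers the barrier, counted from the reactant at its lowest located minimum, by 1.2 kcal/mol. A further solvent adds two more cases: going from the gas phase to a conductor-like polarizable continuum model of acetonitrile at B3LYP-D3(BJ)/def2-SVP, in electronic energy, lowers the barrier, counted from the reactant at its lowest located minimum, by 1.1 kcal/mol. And with its second model, going from the gas phase to the SMD (solvation model based on density) continuum model of acetonitrile at B3LYP-D3(BJ)/def2-SVP, in electronic energy, lowers the barrier, counted from the reactant at its lowest located minimum, by 1.9 kcal/mol.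

Where does the step lead? The path shows a reaction energy in electronic energy between the minima at the two ends of the path at ωB97M-V/def2-TZVP//B3LYP-D3(BJ)/def2-SVP in the gas phase that comes to -4.9 kcal/mol. The path has a reaction energy in electronic energy between the minima at the two ends of the path at B3LYP-D3(BJ)/def2-SVP in the gas phase that comes to 0.9 kcal/mol. The step has a reaction energy in electronic energy between the separate, relaxed molecules of the two sides at ωB97M-V/def2-TZVP//B3LYP-D3(BJ)/def2-SVP in the gas phase that comes to -6.1 kcal/mol. The blind forecast of -5.0 kcal/mol for the reaction energy in electronic energy between the separate, relaxed molecules of the two sides at ωB97M-V/def2-TZVP//B3LYP-D3(BJ)/def2-SVP in the gas phase came out 1.1 kcal/mol too high, which counts as a hit.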